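Start with what sits on the two alkene carbons of `CO/[CH:5]=[CH:1]/[N+](=O)[O-]`. C5 bears a methoxy group and one hydrogen, and C1 bears a nitro group and one hydrogen. Each end of the double bond therefore carries a single group, and the two groups are different. The partner `[CH:3]#[N+:8][O-:9]` is the bare nitrile oxide: C3 with its one hydrogen at one end, N8 in the middle and O9 at the other end.

Two new bonds must form, one from C3 and one from O9, and a five-membered ring closes. C1-C5 drops to a single bond and C3-N8 to a double bond in either case. The fork lies in which alkene carbon goes to which end of the nitrile oxide. One path, named nitro-bearing carbon at carbon, joins C3 to C1 and O9 to C5, and its product is `CO[C@H:5]1[O:9][N:8]=[CH:3][C@@H:1]1[N+](=O)[O-]`. There the methoxy carbon ends up next to the ring oxygen, and the nitro carbon next to C3. The other path, named nitro-bearing carbon at oxygen, joins C3 to C5 and O9 to C1, and its product is `CO[C@@H:5]1[CH:3]=[N:8][O:9][C@H:1]1[N+](=O)[O-]`. There the nitro carbon ends up next to the ring oxygen, and the methoxy carbon next to C3.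

The forecaster reasoned that the nitro group would make C5 the carbon open to attack by a nucleophile. The forecaster mistook C3 for the nucleophilic end, which in a nitrile oxide is the oxygen, and thought that O9 would close the ring second. The main orbital interaction was expected to run from the occupied orbital of the nitrile oxide to the empty orbital of the alkene and, on that mistaken premise, to pair C3 with C5. Negative charge would then gather on C1 and spread into the nitro group, ready for O9 to bond there. The forecaster judged that the methoxy group on C5 would pull toward the opposite pairing, but that it would weaken the nitro preference and leave its direction alone. The forecaster expected that the nitro-bearing carbon at oxygen path would have the lower barrier, and that the methoxy group would narrow the gap to the other path.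

Unless something else is named, an energy here is an electronic energy at ωB97M-V/def2-TZVP on geometries from B3LYP-D3(BJ)/def2-SVP in the gas phase, and a barrier is counted from the separated molecules. The blind forecast that the nitro-bearing carbon at oxygen path would have the lower barrier does not hold: the barrier in electronic energy above the separated molecules at ωB97M-V/def2-TZVP//B3LYP-D3(BJ)/def2-SVP in the gas phase on the nitro-bearing carbon at carbon path, 13.5 kcal/mol, is lower than that on the nitro-bearing carbon at oxygen path, 19.8 kcal/mol. On the size of the separation, the blind forecast of 2.0 kcal/mol for the gap by which the nitro-bearing carbon at oxygen path would lie below the other, both barriers taken in electronic energy above the separated molecules at ωB97M-V/def2-TZVP//B3LYP-D3(BJ)/def2-SVP in the gas phase, came out 8.3 kcal/mol too large.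

The structures at the top of each path come next. Both paths run through a ring of five reacting atoms at the transition state. The bond orders are of Wiberg's kind, in the IAO basis, at B3LYP-D3(BJ)/def2-SVP.

Take the pairing of C3 with C1 and O9 with C5. The optimised structure there has 2.16 Å for C3-C1 and 2.38 Å for O9-C5 at the transition state of the nitro-bearing carbon at carbon path.

Now take the pairing of C3 with C5 and O9 with C1. Its optimised structure has 2.02 Å for C3-C5 and 2.33 Å for O9-C1 at the transition state of the nitro-bearing carbon at oxygen path. C3-C5 is further along than O9-C1 at the transition state of the nitro-bearing carbon at oxygen path.

Where do the two paths stand on the way from reactants to products? The transition state is early in both paths.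

Now for the comparison of the two routes. The nitro-bearing carbon at carbon path is favoured over the nitro-bearing carbon at oxygen path, of the paths computed. As to the distance between them, the barrier in electronic energy above the separated molecules at ωB97M-V/def2-TZVP//B3LYP-D3(BJ)/def2-SVP in the gas phase of the nitro-bearing carbon at oxygen path lies 6.3 kcal/mol above that of the nitro-bearing carbon at carbon path.

What differs between the two saddle points? One question is how far the new bonds have come, and here the mean share of their change in bond order that the two forming bonds have made at the transition state of the nitro-bearing carbon at oxygen path, 32%, is larger than that at the transition state of the nitro-bearing carbon at carbon path, 26%. The other question is how evenly the two new bonds share that progress, and here the synchronicity at the transition state of the nitro-bearing carbon at carbon path, 0.81, is larger than that at the transition state of the nitro-bearing carbon at oxygen path, 0.69.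

The two ring products can be set side by side as well, and the reaction energy in electronic energy between the separate, relaxed molecules of the two sides at ωB97M-V/def2-TZVP//B3LYP-D3(BJ)/def2-SVP in the gas phase on the nitro-bearing carbon at oxygen path, -41.9 kcal/mol, is higher than that on the nitro-bearing carbon at carbon path, -47.3 kcal/mol. The level used for the geometries has barriers of its own to show, and the barrier in electronic energy above the separated molecules at B3LYP-D3(BJ)/def2-SVP in the gas phase on the nitro-bearing carbon at carbon path, 9.2 kcal/mol, is lower than that on the nitro-bearing carbon at oxygen path, 15.1 kcal/mol.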